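`Br[C:8]#[N+:3][O-:7].CC(C)/[CH:2]=[CH:6]/C`

Let us look at what is on the board before we say anything about energy. One molecule has bromine on C8, with N3 linking C8 to O7. The other has an isopropyl group on C2 and a methyl group on C6, and C2 and C6 share the double bond. We write the step out in full: `Br[C:8]#[N+:3][O-:7].CC(C)/[CH:2]=[CH:6]/C>>CC(C)[C@H:2]1[C:8](Br)=[N:3][O:7][C@@H:6]1C`. The step drawn here, read from left to right, is a 1,3-dipolar cycloaddition of a nitrile oxide to an alkene. Reading across the arrow, we see C8-C2 form and O7-C6 form, while C2-C6 drops to a single bond and C8-N3 drops to a double bond. Those two new bonds close a ring of five atoms, namely C2, C8, N3, O7 and C6.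

What might we anticipate from the drawing alone? The forecaster reasoned that bromine on C8 would make this dipole somewhat more electrophilic. It expected the groups on both C2 and C6 to put the barrier above that of a terminal alkene. The forecaster reasoned that two pi bonds would give way to two sigma bonds and that the charge separation of the dipole would be released. It expected an exothermic step.

Now to the numbers, and one convention comes with them: unless the sentence names something else, read every energy as electronic energy at ωB97M-V/def2-TZVP on geometries from B3LYP-D3(BJ)/def2-SVP in the gas phase and every barrier as measured from the separated molecules. For our step the calculation finds a 10.2 kcal/mol barrier at ωB97M-V/def2-TZVP//B3LYP-D3(BJ)/def2-SVP in the gas phase, in electronic energy, above the separated molecules. As for the height of the climb, the blind forecast of 14.0 kcal/mol for the barrier in electronic energy above the separated molecules at ωB97M-V/def2-TZVP//B3LYP-D3(BJ)/def2-SVP in the gas phase turned out 3.8 kcal/mol too high.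

Where do we start counting? The minimum at the reactant end of the path is the complex of the two partners, and it offers us a second zero. The same saddle point then carries a 14.0 kcal/mol barrier at ωB97M-V/def2-TZVP//B3LYP-D3(BJ)/def2-SVP in the gas phase, in electronic energy, above the complex of the two partners. How far apart do the two zeros lie? Counted from the complex of the two partners the barrier in electronic energy at B3LYP-D3(BJ)/def2-SVP in the gas phase is 5.8 kcal/mol higher than counted from the separated molecules. The depth of the complex is no sharp number here: in a double-zeta basis close partners borrow each other's basis functions, and that lowers both the complex and the transition state by a few kcal/mol against the separated molecules.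

Now we hold the structures still and change the method. Keeping the structures of the saddle point and of the minima on both sides as B3LYP-D3(BJ)/def2-SVP gave them, the barrier in electronic energy above the separated molecules in the gas phase is 4.9 kcal/mol at B3LYP-D3(BJ)/def2-SVP, 11.1 kcal/mol at B3LYP/6-31G(d), 8.9 kcal/mol at M06-2X/6-31G(d), 7.9 kcal/mol at PBE0-D3(BJ)/def2-TZVP and 10.2 kcal/mol at ωB97M-V/def2-TZVP. We can take those values pairwise against the method that made the geometries. First, from B3LYP-D3(BJ)/def2-SVP to B3LYP/6-31G(d)//B3LYP-D3(BJ)/def2-SVP the barrier, counted from the separated molecules, rises by 6.2 kcal/mol; both barriers are in electronic energy in the gas phase. Next, from B3LYP-D3(BJ)/def2-SVP to M06-2X/6-31G(d)//B3LYP-D3(BJ)/def2-SVP the barrier, counted from the separated molecules, rises by 4.0 kcal/mol; both barriers are in electronic energy in the gas phase. Finally, from B3LYP-D3(BJ)/def2-SVP to PBE0-D3(BJ)/def2-TZVP//B3LYP-D3(BJ)/def2-SVP the barrier, counted from the separated molecules, rises by 3.0 kcal/mol; both barriers are in electronic energy in the gas phase.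

The medium comes last on the board, with four continuum models to go through. At B3LYP-D3(BJ)/def2-SVP, in electronic energy, a conductor-like polarizable continuum model of acetonitrile in place of the gas phase raises the barrier, counted from the separated molecules, by 1.4 kcal/mol. Next on our list, at B3LYP-D3(BJ)/def2-SVP, in electronic energy, the SMD (solvation model based on density) continuum model of acetonitrile in place of the gas phase moves the barrier, counted from the separated molecules, by 0.7 kcal/mol: the two values count as about the same. With the other solvent, at B3LYP-D3(BJ)/def2-SVP, in electronic energy, a conductor-like polarizable continuum model of toluene in place of the gas phase moves the barrier, counted from the separated molecules, by 0.8 kcal/mol: the two values count as about the same. Its second model closes our list: at B3LYP-D3(BJ)/def2-SVP, in electronic energy, the SMD (solvation model based on density) continuum model of toluene in place of the gas phase moves the barrier, counted from the separated molecules, by 1.0 kcal/mol: the two values count as about the same.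

Where does the step lead? The step delivers a -60.7 kcal/mol reaction energy at ωB97M-V/def2-TZVP//B3LYP-D3(BJ)/def2-SVP in the gas phase, in electronic energy, between the separate, relaxed molecules of the two sides. The blind forecast of -44.0 kcal/mol for the reaction energy in electronic energy between the separate, relaxed molecules of the two sides at ωB97M-V/def2-TZVP//B3LYP-D3(BJ)/def2-SVP in the gas phase turned out 16.7 kcal/mol too high. The path spans a -56.9 kcal/mol reaction energy at ωB97M-V/def2-TZVP//B3LYP-D3(BJ)/def2-SVP in the gas phase, in electronic energy, between the minima at the two ends of the path. The path also spans a -47.8 kcal/mol reaction energy at B3LYP-D3(BJ)/def2-SVP in the gas phase, in electronic energy, between the minima at the two ends of the path.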